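Two bonds have to be made in `O=C1CC[N+:1](=[CH2:4])[N-:2]1.C[C:3](C)=[N:7]CC#N>>C[C:3]1(C)[CH2:4][N:1]2CCC(=O)[N:2]2[N:7]1CC#N`: C4-C3 and N2-N7. No bond is drawn as breaking outright, but two double bonds have to give way: C4-N1 drops to a single bond, and C3-N7 drops to a single bond.

Start with the left-hand partner, `[CH2:4]=[N+:1]1CCC(=O)[N-:2]1`. It is a five-membered ring with a carbonyl group. N1 carries the positive charge and the methylene end C4. N2 sits next to N1 in the ring, carries the negative charge and is bonded to the carbonyl carbon. The other partner, `C[C:3](C)=[N:7]CC#N`, has two methyl groups on C3 and a cyanomethyl group on N7. So the methylene end C4 has to join C3, and N2 has to join N7. With both new bonds in place, C3, C4, N1, N2 and N7 make a new five-membered ring, which shares N1 and N2 with the old ring, and the formal charges are gone. That gives `CC1(C)CN2CCC(=O)N2N1CC#N`.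

The step drawn here, read from left to right, is a 1,3-dipolar cycloaddition of an azomethine imine to an imine. This way round is one of two ways in which these two partners could add; calculation alone does not settle which way such partners take in an experiment.

As someone who has to plan a reaction, I have three questions. How much energy does the step cost on the way up? What is the balance between the two sides? How far do those two numbers differ from one level of theory to another?

The exo saddle point and the minima on both sides were optimised at B3LYP-D3(BJ)/def2-SVP, and every other level here is a single point on those geometries. From here on, the level is B3LYP-D3(BJ)/def2-SVP in the gas phase, the energies are given in electronic energy and a barrier is counted from the separated molecules, unless something else is named.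

The calculation gives the step a barrier of 12.5 kcal/mol above the separated molecules, in electronic energy at B3LYP-D3(BJ)/def2-SVP in the gas phase. The balance of the two sides comes out as a reaction energy of -14.8 kcal/mol between the separate, relaxed molecules of the two sides, in electronic energy at B3LYP-D3(BJ)/def2-SVP in the gas phase.

Next come the single points, starting with one basis set swapped for another. With that swap, the computed climb is a barrier of 12.5 kcal/mol above the separated molecules, in electronic energy at B3LYP-D3(BJ)/6-31G(d)//B3LYP-D3(BJ)/def2-SVP in the gas phase. From B3LYP-D3(BJ)/def2-SVP to B3LYP-D3(BJ)/6-31G(d)//B3LYP-D3(BJ)/def2-SVP the barrier, counted from the separated molecules, moves by 0.0 kcal/mol: the two values count as about the same; both barriers are in electronic energy in the gas phase. The balance of the two sides there is a reaction energy of -12.3 kcal/mol between the separate, relaxed molecules of the two sides, in electronic energy at B3LYP-D3(BJ)/6-31G(d)//B3LYP-D3(BJ)/def2-SVP in the gas phase.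

Then the basis set of the optimisation returns, and one functional is swapped for another. The climb now stands at a barrier of 13.7 kcal/mol above the separated molecules, in electronic energy at ωB97X-D/def2-SVP//B3LYP-D3(BJ)/def2-SVP in the gas phase. From B3LYP-D3(BJ)/def2-SVP to ωB97X-D/def2-SVP//B3LYP-D3(BJ)/def2-SVP the barrier, counted from the separated molecules, rises by 1.2 kcal/mol; both barriers are in electronic energy in the gas phase. For the two sides, the calculation has a reaction energy of -23.4 kcal/mol between the separate, relaxed molecules of the two sides, in electronic energy at ωB97X-D/def2-SVP//B3LYP-D3(BJ)/def2-SVP in the gas phase.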